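What did the forecaster have? It could see the structures and the bonds that change. It could see no number of the calculation. I take the same view and begin with the drawing. The step as drawn is `Fc1c(F)c(F)c([C@@H:1]([CH3:7])[O:9][CH:8]=[O:2])c(F)c1F>>Fc1c(F)c(F)c([CH:1]=[CH2:7])c(F)c1F.[O:9]=[CH:8][OH:2]`. As drawn, from left to right, this step is an ester pyrolysis (syn elimination of an acid from a carboxylic or carbonic ester).

I read the atoms one by one. C1 carries the pentafluorophenyl ring, the methyl carbon C7 and the oxygen O9. H7 is one of the hydrogens on C7. O9 joins C1 to the formyl carbon C8, and C8 carries the carbonyl oxygen O2. So H7-O2 forms, H7-C7 breaks and C1-O9 breaks. C7-C1 rises to a double bond, O9-C8 rises to a double bond, and C8-O2 drops to a single bond. H7, C7, C1, O9, C8 and O2 are the reacting atoms, and they form a ring of six atoms at the transition state.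

Now the reasoning from the structures alone. The forecaster expected the benzylic carbon C1 to stabilise the positive character developing there. It thought the five fluorine atoms would weaken that help. It reasoned that conjugation of the new double bond with the ring would help somewhat. The forecaster expected a barrier somewhat below that of a simple alkyl formate. The forecaster judged the formate carbonyl oxygen to be a weak base. It expected H7 to sit near the midpoint between C7 and O2. The forecaster expected C1-O9 to be far advanced at the transition state. It pictured the alkene as already forming. The forecaster concluded that the transition state would be late.

I turn to the computed structures. The path runs in one stage. I start at C7. The calculation has H7-C7 measuring 1.09 Å at the reactant end of the path and H7-C7 measuring 1.26 Å at the transition state. The forecast of 1.32 Å for H7-C7 came out 0.06 Å too long, which counts as a hit.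

The next bond to ask about is H7-O2. The optimised structures hold H7-O2 measuring 0.98 Å at the product end of the path and H7-O2 measuring 1.39 Å at the transition state. The forecast of 1.28 Å for H7-O2 came out 0.11 Å too short.

Then the carbon-oxygen bond. Computed, it runs from C1-O9 measuring 1.46 Å at the reactant end of the path to C1-O9 measuring 2.13 Å at the transition state. The ring shows an angle H7-C7-C1-O9 of -10° at the transition state.

I commit to the energies next. Unless something else is named, an energy here is an electronic energy at ωB97M-V/def2-TZVP on geometries from B3LYP-D3(BJ)/def2-SVP in the gas phase, and a barrier is counted from the minimum at the reactant end of the path. Where do the two ends of the path stand? The calculation puts the step at a reaction energy of 9.3 kcal/mol in electronic energy between the minima at the two ends of the path at ωB97M-V/def2-TZVP//B3LYP-D3(BJ)/def2-SVP in the gas phase.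

Does the medium move the climb? Going from the gas phase to the SMD (solvation model based on density) continuum model of acetonitrile at B3LYP-D3(BJ)/def2-SVP, in electronic energy, moves the barrier, counted from the reactant at its lowest located minimum, by 0.5 kcal/mol, which counts as about the same. Going from the gas phase to the SMD (solvation model based on density) continuum model of toluene at B3LYP-D3(BJ)/def2-SVP, in electronic energy, moves the barrier, counted from the reactant at its lowest located minimum, by 0.2 kcal/mol, which counts as about the same.

Now the climb at each level. With the saddle point and the minima on both sides kept as optimised at B3LYP-D3(BJ)/def2-SVP, the barrier in electronic energy above the minimum at the reactant end of the path in the gas phase comes to 42.2 kcal/mol at B3LYP-D3(BJ)/def2-SVP, 51.6 kcal/mol at M06-2X/6-311+G(d,p), 55.0 kcal/mol at M06-2X/6-31G(d), 45.1 kcal/mol at PBE0-D3(BJ)/def2-SVP and 48.2 kcal/mol at ωB97M-V/def2-TZVP. The blind forecast of 37.0 kcal/mol for the barrier in electronic energy above the minimum at the reactant end of the path at ωB97M-V/def2-TZVP//B3LYP-D3(BJ)/def2-SVP in the gas phase came out 11.2 kcal/mol too low.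

That leaves the bonds themselves. The charges are IAO charges and the bond orders are of Wiberg's kind, in the IAO basis, at B3LYP-D3(BJ)/def2-SVP. The transition state carries a bond order of 0.30 for H7-O2 at the transition state, a bond order of 0.53 for H7-C7 and a bond order of 0.28 for C1-O9. The bond order of H7-C7 at the transition state, 0.53, is larger than that of C1-O9, 0.28. Around the ring I read a bond order of 1.31 for C7-C1 at the transition state, a bond order of 1.48 for O9-C8 and a bond order of 1.47 for C8-O2.

How far has each bond come? H7-O2 has covered 38% of the way to its product bond order, and H7-C7 has covered 45% of the way to its product bond order. C1-O9 has covered 68% of the way to its product bond order. At the transition state, H7-O2 is less advanced than C1-O9, and at the transition state, H7-C7 is less advanced than C1-O9. The calculation adds a synchronicity of 0.82 at the transition state. The three forming and breaking bonds have made 50% of their change in bond order on average at the transition state. The blind forecast that the transition state would be late does not hold: the saddle point is central.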